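The 2-pyridyl member: `C[C:6](=[O:2])[C@H:4](c1ccccn1)[SiH:3](C)C>>C/[C:6]([O:2][SiH:3](C)C)=[CH:4]\c1ccccn1`. The 2-furyl member: `C[C:6](=[O:2])[C@@H:4](c1ccco1)[SiH:3](C)C>>C/[C:6]([O:2][SiH:3](C)C)=[CH:4]\c1ccco1`. As drawn, from left to right, either reaction is a 1,3-shift of a silyl group from carbon to oxygen.

One group is swapped between the two starting ketones: the 2-pyridyl member has a 2-pyridyl ring on C4, and the 2-furyl member has a 2-furyl ring at that position. The pyridine ring has six ring atoms, one of them nitrogen; the furan ring has five, one of them oxygen. In each ring, the carbon that carries the bond to the chain stands next to that nitrogen or oxygen. The rest of the two molecules is identical. C6 is a ketone carbon: it carries a methyl group, a double bond to O2 and a single bond to C4. C4 carries one hydrogen, the ring and Si3, and Si3 carries two methyl groups and one hydrogen. In both members the Si3-O2 bond forms and the Si3-C4 bond breaks, which puts the dimethylsilyl group on O2. C6-O2 drops to a single bond and C4-C6 rises to a double bond. The changed group sits directly on C4, an atom whose bond to Si3 breaks. Each product is a silyl enol ether: O2 bears the dimethylsilyl group, C6 bears the methyl group, and C4 keeps its hydrogen and its ring.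

Every barrier below is an electronic energy at B3LYP-D3(BJ)/def2-SVP; each structure is the one optimised in the gas phase, and the solvent model is laid on it by a single point; two barriers that lie 1.0 kcal/mol or less apart count as too close to call; the zero of both barriers is the reactant at its lowest located minimum. The 2-pyridyl member comes to a barrier of 27.0 kcal/mol in the gas phase, the 2-furyl member to one of 29.3 kcal/mol, a gap of 2.3 kcal/mol with the 2-pyridyl member as the lower. The barriers in a conductor-like polarizable continuum model of acetonitrile are 27.9 kcal/mol for the 2-pyridyl member and 29.9 kcal/mol for the 2-furyl member; the gap is 2.0 kcal/mol, and the lower barrier is the 2-pyridyl member's. From the gas phase to the conductor-like model of acetonitrile the 2-pyridyl member's barrier moves by +0.9 kcal/mol and the 2-furyl member's by +0.6 kcal/mol; taken as the 2-furyl member's barrier less the 2-pyridyl member's, the gap is +2.3 kcal/mol in the gas phase and +2.0 kcal/mol in the conductor-like model of acetonitrile, a move of 0.3 kcal/mol. Over 196 counted pairs, made of 185 reactions of this class, the sizes of the moves have these medians: 0.8 kcal/mol for a barrier, 0.5 kcal/mol for a gap; for eight of ten gaps the move is 0.9 kcal/mol or less; counted over the 127 pairs whose gap is called in the gas phase: the same order in the conductor-like model of acetonitrile in 114, the other order in none, too close to call in 13; this pair is one of those counted. For a further pair of this class, the gap in the gas phase carries over to the conductor-like model of acetonitrile as it is, within 0.9 kcal/mol in eight cases of ten; a single barrier moves further, though by less than twice as much: 0.8 kcal/mol in the median against 0.5 kcal/mol; none of these numbers says how accurate the continuum model is. This pair's own move of the gap, 0.3 kcal/mol, lies within the 0.9 kcal/mol of eight in ten; the pair's order holds: the 2-pyridyl member has the lower barrier in the gas phase and in the conductor-like model of acetonitrile.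

How often such an estimate holds was counted on some computed cases of the class; for further cases it may hold less often.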